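`C[C:8](=[O:7])[CH-:3][N+:4]#[C:1]C(F)(F)F>>C[c:8]1[o:7][c:1](C(F)(F)F)[n:4][cH:3]1`

`CC(C)(C)[C:1]#[N+:4][CH-:3][C:8](C)=[O:7]>>CC(C)(C)[c:1]1[o:7][c:8](C)[cH:3][n:4]1`

The pair shown is made of two reactions of a single class: each time, from left to right as drawn, a ring closure of a C-acyl nitrile ylide to an oxazole.

Same in both reactions: the five atoms C1, N4, C3, C8 and O7 and the bond changes among them, so I write those out once. On the left-hand side of the trifluoromethyl member and of the tert-butyl member stands one open-chain molecule: C3 carries an acetyl group, one hydrogen and a formal minus charge, and N4 carries a formal plus charge and a triple bond to C1. On the right-hand side stands one neutral molecule, an oxazole, a five-membered ring running O7, C1, N4, C3, C8 and back to O7. New on the right is C1-O7, the one bond that forms as drawn, and it closes the ring. None of the drawn links between these atoms is gone. C8-O7 drops to a single bond, C3-C8 rises to a double bond, and C1-N4 drops from triple to double. The one group that is changed stands on C1: trifluoromethyl in the trifluoromethyl member, tert-butyl in the tert-butyl member. C1 is an atom whose bonds change, so the group sits directly on a reacting atom on both sides: at the end of the triple bond on the left, on the ring carbon between O7 and N4 on the right.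

Which member has the lower, that is the more negative, reaction energy is said only for differences above 1.0 kcal/mol; neither the level nor the medium changes: each number is a reaction energy at B3LYP-D3(BJ)/def2-SVP in the gas phase; the structures of reactants and products were optimised once, at B3LYP-D3(BJ)/def2-SVP, and their harmonic frequencies come from that level too; both reaction energies are defined alike: the difference between the reactant and the product, each at its lowest located minimum, with the left-hand side subtracted; a molecule's zero-point-corrected energy takes in, beside the electronic energy, the energy that its harmonic vibrations keep at absolute zero.

In electronic energy the reaction energy of the trifluoromethyl member is -42.5 kcal/mol and that of the tert-butyl member -40.0 kcal/mol; the trifluoromethyl member's reaction energy is the lower of the two, by 2.5 kcal/mol.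

Taken in the zero-point-corrected energy, the reaction energy is -40.3 kcal/mol in the trifluoromethyl member's case and -37.6 kcal/mol in the tert-butyl member's: the trifluoromethyl member is lower in reaction energy by 2.7 kcal/mol.

The difference, the tert-butyl member's reaction energy less the trifluoromethyl member's, is what a formal exchange would cost or give: the tert-butyl member's reaction forwards together with the trifluoromethyl member's backwards.

Between electronic energy and the zero-point-corrected energy the shifts in reaction energy are +2.2 kcal/mol for the trifluoromethyl member, +2.4 kcal/mol for the tert-butyl member; the difference reads +2.5 kcal/mol in electronic energy and +2.7 kcal/mol in the zero-point-corrected energy and so changes by 0.2 kcal/mol.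

In this class, where 40 pairs of 41 reactions are counted, 0.1 kcal/mol is the median size of a difference's change, 2.4 kcal/mol that of a reaction energy's shift; in eight pairs out of ten the change is 0.2 kcal/mol or less; ranking is possible in electronic energy for 29 pairs: in the zero-point-corrected energy the ranking comes out the same in 29, opposite in none, too close to call in none; this pair is one of the pairs counted for the class.

For one more pair from the class, estimate the difference in the zero-point-corrected energy by the one in electronic energy; eight times out of ten the two lie within 0.2 kcal/mol; in 29 of the 29 ranked pairs the lower member stays the same; single reaction energies are shifted at least twice as much, 2.4 kcal/mol against 0.1 kcal/mol in the median; agreement between the two settings is counted; the accuracy of the harmonic treatment is a separate matter.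

This pair's own difference changes by 0.2 kcal/mol between the two settings, within the rule's 0.2 kcal/mol; in electronic energy as in the zero-point-corrected energy, the lower reaction energy belongs to the trifluoromethyl member.

How often such an estimate holds was counted on some computed cases of the class; for further cases it may hold less often.

The electronic reaction energies are better taken from ωB97M-V/def2-TZVP, which on the same geometries gives -49.8 kcal/mol for the trifluoromethyl member and -48.0 kcal/mol for the tert-butyl member.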